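The groups on and next to the reacting atoms can be read from the drawing: `C/[C:2](=[CH:5]/[C:7](C1OCCO1)=[O:6])[O:1][SiH:3](C)C>>C[C:2](/[CH:5]=[C:7](/C1OCCO1)[O:6][SiH:3](C)C)=[O:1]`. The step drawn here, read from left to right, is a 1,5-shift of a silyl group between the two oxygens of a silyl enol ether of a 1,3-dicarbonyl compound. In the reactant, Si3 carries one hydrogen and two methyl groups and is bound to O1, the oxygen on C2. C2 also bears a methyl group and is doubly bonded to C5, a carbon with one hydrogen. C5 is joined to C7, the carbonyl carbon, whose oxygen is O6 and whose remaining substituent is a dioxolane ring, attached through the carbon between that ring's two oxygens. That ring is five-membered, with two oxygens and three carbons. The silicon passes from O1 to O6: O6-Si3 forms and O1-Si3 breaks. C2-O1 rises to a double bond, and C2 with its methyl group becomes the ketone of the product. O6-C7 drops to a single bond. C7-C5 rises to a double bond, and C5-C2 drops to a single bond. In the product, C7 bears the silylated oxygen O6 beside the dioxolane ring. No structure was relaxed in a solvent model: each such model acts on the gas-phase geometries as they are; the zero of every barrier is the reactant at its lowest located minimum; barriers are told in electronic energy, at B3LYP-D3(BJ)/def2-SVP. This step's barrier is 6.0 kcal/mol in a conductor-like polarizable continuum model of acetonitrile and 5.6 kcal/mol in the SMD (solvation model based on density) continuum model of acetonitrile: a change of -0.4 kcal/mol. In the class as counted, 171 steps, the barrier shifts by a median of -0.2 kcal/mol, in eight of ten steps by -0.3 kcal/mol to -0.2 kcal/mol; this step, itself counted, lies below that span. Turning to a further step of this class, the barrier in the SMD model of acetonitrile is estimated as the one in the conductor-like model of acetonitrile less 0.2 kcal/mol; the margin on that is 0.1 kcal/mol (so far does the span reach from its median); what the margin covers is the shift's spread among the counted steps, not a model's error. Worked through for this step, 6.0 kcal/mol less 0.2 kcal/mol equals 5.8 kcal/mol; the calculation in the SMD model of acetonitrile gives 5.6 kcal/mol, and that leaves 0.2 kcal/mol, outside the margin; without the 0.2 kcal/mol of the rule the gap is 0.4 kcal/mol.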